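Let us begin with what stands on the board: `CC(=O)[C:8](C)=[N+:4]=[N-:1]` and `FC(F)(F)[C:2]#[CH:5]`. In the diazo compound, C8 carries an acetyl group and a methyl group. C8 is bonded to N4, and N4 is bonded in turn to the terminal N1. As drawn, N4 bears the plus charge and N1 the minus charge. In the alkyne, C2 carries the trifluoromethyl group and C5 carries a hydrogen. Each molecule thus brings two reacting ends, and the two ends of the alkyne are plainly different.

That gives us a fork, with the same atoms joined in two pairings. On the substituted carbon at carbon path, C8-C2 and N1-C5 form: `CC(=O)[C:8](C)=[N+:4]=[N-:1].FC(F)(F)[C:2]#[CH:5]>>CC(=O)[C@:8]1(C)[N:4]=[N:1][CH:5]=[C:2]1C(F)(F)F`. In that product the acetyl, methyl and trifluoromethyl groups all stand on two neighbouring ring atoms, C8 and C2. On the substituted carbon at nitrogen path, C8-C5 and N1-C2 form: `CC(=O)[C:8](C)=[N+:4]=[N-:1].FC(F)(F)[C:2]#[CH:5]>>CC(=O)[C@:8]1(C)[N:4]=[N:1][C:2](C(F)(F)F)=[CH:5]1`. Here C2, with its trifluoromethyl group, ends up bonded to N1, and C5, with its hydrogen, ends up bonded to C8. Either way two new bonds close a five-membered ring, C8-N4 drops to a single bond, and C2-C5 drops from a triple to a double bond. On both paths the reacting atoms form a ring of five atoms at the transition state, and the acetyl carbonyl group there is s-trans to the C8-N4 double bond.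

What would one expect from the structures alone? The forecaster reasoned that the alkyne would be strongly electron-poor and that the diazo carbon would reach for the alkyne carbon with the larger acceptor coefficient. It judged that this carbon would be C5 and not C2. The forecaster argued that joining C8 to the carbon with the trifluoromethyl group would bring three large groups together around one new bond. It thought that the slender nitrogen end should tolerate that group at small cost. The forecaster expected that the substituted carbon at nitrogen path would have the lower barrier by a clear margin.

Before any energy goes on the board, we fix the convention: the level is ωB97M-V/def2-TZVP//B3LYP-D3(BJ)/def2-SVP in the gas phase and the energies are given in electronic energy, unless something else is named; a barrier is counted from the separated molecules. On the two barriers, the blind forecast that the substituted carbon at nitrogen path would have the lower barrier holds: the barrier in electronic energy above the separated molecules at ωB97M-V/def2-TZVP//B3LYP-D3(BJ)/def2-SVP in the gas phase on the substituted carbon at nitrogen path, 12.0 kcal/mol, is lower than that on the substituted carbon at carbon path, 13.3 kcal/mol. The blind forecast of 3.0 kcal/mol for the gap by which the substituted carbon at nitrogen path would lie below the other, both barriers taken in electronic energy above the separated molecules at ωB97M-V/def2-TZVP//B3LYP-D3(BJ)/def2-SVP in the gas phase, came out 1.7 kcal/mol too large, which counts as a hit.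

Now we walk each path to its transition state and ask how far the bonds have come. Bond orders are Wiberg bond orders in the IAO basis, at B3LYP-D3(BJ)/def2-SVP. We begin with the substituted carbon at carbon path. C8-C2 stands at 28% of its change in bond order at the transition state of the substituted carbon at carbon path, and N1-C5 stands at 27% of its change in bond order. C8-C2 and N1-C5 are about equally far along at the transition state of the substituted carbon at carbon path. This saddle point comes with a synchronicity of 0.98 at the transition state of the substituted carbon at carbon path.

On the substituted carbon at nitrogen path we put the same questions to the other pairing of atoms. C8-C5 stands at 31% of its change in bond order at the transition state of the substituted carbon at nitrogen path, and N1-C2 stands at 23% of its change in bond order. This saddle point has a synchronicity of 0.86 at the transition state of the substituted carbon at nitrogen path.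

Now we set the two saddle points side by side, and the barrier in electronic energy above the separated molecules at ωB97M-V/def2-TZVP//B3LYP-D3(BJ)/def2-SVP in the gas phase of the substituted carbon at carbon path lies 1.3 kcal/mol above that of the substituted carbon at nitrogen path. The substituted carbon at nitrogen path is favoured over the substituted carbon at carbon path, of the paths computed.

Where do the two transition states differ, then? We can take that one question at a time. On their position along the path, the transition state is early in both paths. On the progress of the new bonds, the mean share of their change in bond order that the two forming bonds have made at the transition state of the substituted carbon at nitrogen path, 27%, and that at the transition state of the substituted carbon at carbon path, 27%, are about the same. The balance between the two forming bonds is the next thing to put on the board. The synchronicity at the transition state of the substituted carbon at carbon path, 0.98, is larger than that at the transition state of the substituted carbon at nitrogen path, 0.86.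

And what of the two products at the far end of each path? The reaction energy in electronic energy between the separate, relaxed molecules of the two sides at ωB97M-V/def2-TZVP//B3LYP-D3(BJ)/def2-SVP in the gas phase on the substituted carbon at nitrogen path, -53.6 kcal/mol, and that on the substituted carbon at carbon path, -53.7 kcal/mol, are about the same.

Our last look goes to the barriers from the geometry calculations, where the barrier in electronic energy above the separated molecules at B3LYP-D3(BJ)/def2-SVP in the gas phase on the substituted carbon at nitrogen path, 9.3 kcal/mol, and that on the substituted carbon at carbon path, 9.0 kcal/mol, are about the same.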